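The reaction is drawn as `OCc1c(oc(/[CH:5]=[CH:6]/C(=O)O)c(C)c1OC)=O.C1[CH:7]=[CH:4][CH:1]=[CH:3]1.N(c1cc(cc(C(F)(F)F)c1)C(F)(F)F)C(Nc1cc(cc(C(F)(F)F)c1)C(F)(F)F)=S>>c1(=O)c(CO)c(OC)c(C)c(o1)[C@H:5]1[C@H:3]2[CH:1]=[CH:4][C@H:7](C2)[C@@H:6]1C(=O)O.FC(c1cc(cc(c1)NC(=S)Nc1cc(C(F)(F)F)cc(c1)C(F)(F)F)C(F)(F)F)(F)F`. In the substrate, C6 of the C5-C6 double bond bears the carboxylic acid. C5 is joined to a ring that carries a methoxy group, a methyl group and a hydroxymethyl group. In the cyclopentadiene, C3 is double-bonded to C1 and C4 to C7, with C1-C4 a single bond between them. The diaryl thiourea stands unchanged on both sides of the arrow. Two bonds form, C5-C3 and C6-C7. C5-C6, C3-C1 and C4-C7 each drop to a single bond, and C1-C4 becomes double.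

In kind, the step is a Diels-Alder reaction of an unsaturated carbonyl compound with a thiourea beside it.

The forecaster had the drawings, the bonds that change, the method and what was asked, and no number. The forecaster pictured the diaryl thiourea bound to the carbonyl of the acid as a double donor. The forecaster reasoned that the acid on C6 and the ring on C5 would polarise the alkene in opposite senses. The forecaster expected the diaryl thiourea to strengthen the acid as an acceptor and to make C5 the more electrophilic carbon. The forecaster thought that the ring might twist out of conjugation and that this twist would weaken its competing pull. The forecaster concluded that the acid should control the asynchrony and that C5-C3 should be the more advanced bond, with C6-C7 the less advanced one. On the barrier, the forecaster judged cyclopentadiene a reactive diene and the alkene of the substrate a disubstituted one. Activation by the diaryl thiourea should lower the barrier, and the extended conjugation of the acceptor should help slightly. Loss of conjugation between the alkene and the ring should push the other way.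

The origin of the energies and coordinates is the neural network potential OrbMol v2. The potential imitates ωB97M-V/def2-TZVPD. A small network trained on related steps at the potential's target DFT level corrected geometries and energies alike. Turning to the energies, the measure is gas-phase electronic energy, from the path's first minimum; in that minimum the molecules form a single complex. The computation finds an activation barrier of 16.7 kcal/mol. The blind guess of 15.0 kcal/mol for the barrier ended up 1.7 kcal/mol too low. The step as a whole carries an energy change of -22.8 kcal/mol, between the minima at either end, where the products lie together as one complex. The barrier is counted from a single arrangement and conformer of the partners, and a lower one may exist.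

Now the bonds at the transition state. Wiberg bond orders are those of GFN2-xTB. The two new contacts show a bond order of 0.34 for C5-C3 in the transition structure and a bond order of 0.30 for C6-C7. The alkene carbons of the substrate share a bond order of 1.38 for C5-C6. The carbon frame of the diene shows a bond order of 1.43 for C3-C1, a bond order of 1.42 for C1-C4 and a bond order of 1.45 for C4-C7.

The lengths complete the picture. For reference, the product has C5-C3 of length 1.57 Å at the product end and C6-C7 measuring 1.56 Å at the path's product end. The optimised saddle point has C5-C3 at 2.17 Å at the transition state, and the forecast of 2.13 Å for C5-C3 ended up 0.04 Å too short. For the partner bond, the same structure has C6-C7 at 2.23 Å in the transition structure; the guess of 2.37 Å for C6-C7 ended up 0.14 Å too long. Not drawn is a hydrogen bond at all three points, from a hydrogen on nitrogen of the diaryl thiourea to a carbonyl oxygen (two bonds from C6).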